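`COC(=O)O[C:9]1=[C:2](C(=O)OC)[C:7](=[O:3])[C:1](=[O:6])[O:4]1>>COC(=O)O[C:9]([C:2](C(=O)OC)=[C:7]=[O:3])=[O:4].[C-:1]#[O+:6]`

`COC(=O)[C:2]1=[C:9](Cl)[O:4][C:1](=[O:6])[C:7]1=[O:3]>>COC(=O)[C:2]([C:9](Cl)=[O:4])=[C:7]=[O:3].[C-:1]#[O+:6]`

Taken from left to right as drawn, the one reaction is a loss of carbon monoxide from a furan-2,3-dione to an alpha-oxoketene and so is the other.

The single change between the two reactions is the group on C9: the methoxycarbonyloxy member carries a methoxycarbonyloxy group there, bound through oxygen, and the chloro member carries a chlorine atom. On the left-hand side of each reaction stands one molecule with a five-membered ring of four carbon atoms and one oxygen atom. This ring runs from O4 through C9, C2, C7 and C1 back to O4; C2 and C9 share the ring double bond, C2 bears a methyl ester group, and C7 and C1 are carbonyl carbons with O3 and O6. On the right-hand side stand two molecules: carbon monoxide, made up of C1 and O6, and an open chain in which C2 is bonded to C9 and to C7. In both members O4-C1 breaks and C1-C7 breaks, and the ring is gone. No two atoms are joined on the right that are unbonded on the left. O4-C9 rises to a double bond, C7-C2 rises to a double bond, and C1-O6 rises to the triple bond of carbon monoxide, while C2-C9 drops to a single bond. The varied group sits on C9 on both sides, an atom whose bonds change. C9 is bonded to O4, one end of a broken bond, and C2 stands between C9 and C7, an end of the other.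

Two reaction energies within 1.0 kcal/mol of each other are too close to call; otherwise the more negative one is named as the lower; structures are not part of the comparison: reactants and products are the gas-phase ones in both media; neither the kind of energy nor the level changes: each number is an electronic reaction energy at B3LYP-D3(BJ)/def2-SVP; one definition serves both members: right-hand side less left-hand side, taken between the separate, relaxed molecules of the two sides.

In the gas phase the reaction energy of the methoxycarbonyloxy member is 12.5 kcal/mol and that of the chloro member 6.5 kcal/mol, so that the chloro member lies 6.0 kcal/mol lower.

The methoxycarbonyloxy member has a reaction energy of 13.0 kcal/mol in a conductor-like polarizable continuum model of toluene, the chloro member one of 7.2 kcal/mol: a difference of 5.8 kcal/mol, and the chloro member lies lower.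

The chloro member's reaction energy less the methoxycarbonyloxy member's equals the energy of an exchange on paper, in which the chloro member's reaction runs forwards and the methoxycarbonyloxy member's backwards.

Putting the conductor-like model of toluene in place of the gas phase shifts the methoxycarbonyloxy member's reaction energy by +0.5 kcal/mol and the chloro member's by +0.7 kcal/mol: the difference goes from -6.0 kcal/mol to -5.8 kcal/mol, a change of 0.2 kcal/mol.

Within the class (341 counted pairs from 235 reactions), one reaction energy shifts by 0.9 kcal/mol and a pair's difference by 0.2 kcal/mol (median sizes); in eight pairs out of ten the difference changes by 0.5 kcal/mol at most; 196 pairs can be ranked in the gas phase, and in the conductor-like model of toluene the ranking is unchanged in 190, reversed in none and lost, as too close, in 6; that count includes this pair.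

For a pair of the class that was not counted, the difference in the gas phase serves as the estimate in the conductor-like model of toluene, to within 0.5 kcal/mol eight times out of ten; in 190 of the 196 ranked pairs the lower member stays the same; the 0.2 kcal/mol of a difference compares with 0.9 kcal/mol for a reaction energy on its own: at least double; the counts compare one setting with the other and give no verdict on the continuum model.

In this pair the difference changes by 0.2 kcal/mol, within the rule's 0.5 kcal/mol; the chloro member stays the lower member, in the gas phase and in the conductor-like model of toluene.

How often such an estimate holds was counted on some computed cases of the class; for further cases it may hold less often.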